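In `CCC(=O)[C:1]1=[C:4](C(=O)OC)[C@H:5]2O[C@@H:3]1[CH:8]=[CH:7]2>>CCC(=O)[C:1]#[C:4]C(=O)OC.o1[cH:5][cH:7][cH:8][cH:3]1`, C5-C4 and C3-C1 have to break and no bond has to form. Every other change is one of bond order between atoms already joined. As drawn, from left to right, this step is a retro-Diels-Alder loss of an alkyne from a 7-oxanorbornadiene to a furan. The reactant is a bridged bicyclic molecule. Its six-membered carbon ring runs C1, C4, C5, C7, C8, C3, and one oxygen atom bridges C5 and C3. That bridge closes two five-membered rings, each holding the oxygen. The six-membered ring carries two carbon-carbon double bonds, C1-C4 and C7-C8, which share no atom. All the substituents stand on C1 and C4. C1 bears a propanoyl group, with its ketone carbonyl carbon joined directly to the ring and an ethyl group beyond it. C4 bears the methyl ester group, joined through its carbonyl carbon. The bridgehead carbons C5 and C3 each carry one hydrogen, and C7 and C8 carry one hydrogen each. C5 is bonded to C4, C7 and the oxygen; C3 is bonded to C1, C8 and the oxygen. The two bonds that break are the ones tying C1 and C4 to the bridgeheads, and with both gone the one reactant becomes two molecules. In the first, C1-C4 rises to a triple bond, giving an alkyne with the propanoyl group on C1 and the ester on C4. The second is a five-membered ring of the oxygen with C5, C7, C8 and C3: C5-C7 and C8-C3 rise to double bonds and C7-C8 drops to a single bond. Barriers from the reactant at its lowest located minimum, in electronic energy, in the gas phase, on geometries optimised at B3LYP-D3(BJ)/def2-SVP. The barrier of this step: 34.7 kcal/mol at B3LYP-D3(BJ)/def2-SVP; 31.9 kcal/mol at B3LYP-D3(BJ)/def2-TZVP; the move, -2.8 kcal/mol. Of its class 153 steps are computed alike: for them that move has a median of -1.6 kcal/mol, and eight of ten lie between -2.4 kcal/mol and -1.2 kcal/mol: this step lies under the lower end of that span. In eight of ten or more of these steps the class's median, added to the barrier at B3LYP-D3(BJ)/def2-SVP, gave the barrier at B3LYP-D3(BJ)/def2-TZVP to within 0.8 kcal/mol: on a next step of the class computed alike allow for that much. This step's own sum, 33.1 kcal/mol, misses its barrier at B3LYP-D3(BJ)/def2-TZVP by 1.2 kcal/mol: more than the allowance. B3LYP-D3(BJ)/def2-TZVP puts this step's barrier too low: on the same geometries ωB97M-V/def2-TZVP gives 40.6 kcal/mol.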